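As drawn, the reacting atoms of `[N-:4]=[N+:5]=[N:3][c:6]1cccc(-c2cccnc2)[n:1]1` lie side by side in a pyridine ring: the ring nitrogen N1 and its neighbour C6, which carries an azide group. That group is a chain of three nitrogens, attached to the ring through N3, with N5 in the middle bearing a formal positive charge and N4 at the end bearing a formal negative charge. On the other side of N1 stands an unlabelled ring carbon, and this carbon carries a second pyridine ring, joined through a carbon that is separated from that ring's own nitrogen by one further carbon. Three ring carbons, each bearing hydrogen, complete the first ring between C6 and the substituted carbon.

The whole change takes place within this one molecule. The new bond N1-N4 forms between the ring nitrogen and the end of the azide chain, and C6-N3 gains double-bond character. No bond breaks in the drawn change.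

The product is `c1cncc(-c2ccc[c:6]3[n:3][n:5][n:4][n:1]23)c1`. It holds a five-membered ring of four nitrogens and one carbon, fused to the six-membered ring. The atoms C6 and N1 belong to both rings, and the path around the new ring runs from C6 through N3, N5 and N4 to N1. The formal charges of the azide group are absent from the drawn product. N1 is now bonded to three atoms: C6, N4 and the substituted carbon. The second pyridine ring is unchanged as drawn and stays on that same carbon, which is thus a direct neighbour of the fusion atom N1.

As drawn, this reaction is an azide-tetrazole ring closure; a card of that class is counted over 40 such reactions that we have computed ourselves, each with a path that joins its two ends; all of them start from a 2-azidopyridine with a group at position 6. At ωB97M-V/def2-TZVP//B3LYP-D3(BJ)/def2-SVP in the gas phase, all energies are electronic; a barrier counts from the minimum at the reactant end of the path. The card's barriers have a median of 20.2 kcal/mol; eight of ten lie between 19.6 kcal/mol and 22.3 kcal/mol. Tried on its own members, each left out in turn, the median of the others misses the calculated barrier by 0.9 kcal/mol on the mean; 88% of these estimates lie within two kcal/mol. For this reaction the estimate, the median of the other members, is 20.2 kcal/mol. The barrier from the calculation itself is 19.9 kcal/mol. Against the card's middle eight tenths this barrier lies inside the span. The estimate missed by 0.3 kcal/mol, too high; that is smaller than the card's mean error of 0.9 kcal/mol. At the saddle point, for N1-N4 the card's middle eight tenths run from 1.89 Å to 1.98 Å, the card's estimate is 1.96 Å, the calculated length 1.97 Å. By how far its bonds have changed, this is an early transition state.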